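A: Start with the drawing, `CC[C@H]1CC[CH2:7][O:5]1`. It is a saturated ring of five atoms, four carbons and the oxygen O5. C7 is a ring methylene bonded directly to O5, and it carries the two hydrogens H7a and H7b. The other carbon next to O5 is the stereocentre with the ethyl group.

B: And the products?

A: `CC[C@H]1CC[C-:7]=[O+:5]1` and `[H][H]`. Both hydrogens leave the same carbon. C7-H7a breaks, C7-H7b breaks, and H7a-H7b forms. C7 keeps two neighbours, a ring carbon and O5, and it is drawn with a formal negative charge against a positive one on O5.

B: So C7, H7a and H7b are the reacting atoms, a ring of three at the transition state. What would one expect from the structures alone?

A: The forecaster reasoned that no strong new bond would pay for the two lost ones until the hydrogen molecule is almost made. It expected a very high barrier, and it thought that the neighbouring oxygen would take something off it.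

B: And the position of the saddle?

A: The forecaster argued that the products should lie high above the reactant, so the transition state should be late. It pictured H7a swinging toward H7b with its bond to carbon stretching first, so that C7-H7a would change before H7a-H7b. The forecaster assumed a single stage with one saddle.

B: Then follow the path. What conventions do we need?

A: Two of them. For the energies, energies are given in electronic energy at B3LYP-D3(BJ)/def2-SVP in the gas phase, unless something else is named, and a barrier is counted from the minimum at the reactant end of the path. For the bonds, the bond orders are of Wiberg's kind, in the IAO basis.

B: Where do the three atoms stand at the start of the stretch in which the bonds change?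

A: Look at the two bonds from C7 to hydrogen side by side, and at the gap between the hydrogens: 4% into the stretch of the path in which the bonds change, the electronic energy at B3LYP-D3(BJ)/def2-SVP in the gas phase stands at 52.1 kcal/mol above the minimum at the reactant end of the path; H7a-H7b is 1.48 Å long (bond order 0.01), C7-H7a is 1.09 Å long (0.92), C7-H7b is 1.50 Å long (0.82).

B: Where along that stretch does the saddle sit?

A: The calculation answers that the transition state lies at 42% of the stretch of the path in which the bonds change. On its position, the blind forecast that the transition state would be late does not hold: judged by how far the bond changes have come, the transition state is central.

B: How high is it there?

A: The calculation gives a barrier of 82.8 kcal/mol in electronic energy above the minimum at the reactant end of the path at B3LYP-D3(BJ)/def2-SVP in the gas phase. On the same geometries, the second method gives a barrier of 86.8 kcal/mol in electronic energy above the minimum at the reactant end of the path at ωB97M-V/def2-TZVP//B3LYP-D3(BJ)/def2-SVP in the gas phase.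

B: And the forecast height?

A: On that count, the blind forecast of 84.0 kcal/mol for the barrier in electronic energy above the minimum at the reactant end of the path at B3LYP-D3(BJ)/def2-SVP in the gas phase came out 1.2 kcal/mol too high, which counts as a hit.

B: Now the sequence. How do the carbon-hydrogen bond of H7a and the new bond between the hydrogens compare at the saddle?

A: The calculation finds that C7-H7a and H7a-H7b are about equally far along at the transition state. Along the path, C7-H7a reaches half of its change at 47% of the stretch of the path in which the bonds change, and H7a-H7b reaches half of its change at 48% of that stretch.

B: What of the guessed order?

A: On the sequence, the blind forecast that C7-H7a would change before H7a-H7b along the path stays open: the calculation does not settle it.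

B: Does anything interrupt the path between the two ends?

A: On its shape, the forecast that the path would run in one stage holds: the path has a single stage.

B: Then go to the product end. What is worth looking at there?

A: The hydrogen molecule and its distance from C7 on both sides: 97% into the stretch of the path in which the bonds change, the electronic energy at B3LYP-D3(BJ)/def2-SVP in the gas phase stands at 72.8 kcal/mol above the minimum at the reactant end of the path; H7a-H7b is 0.78 Å long (bond order 0.91), C7-H7a is 1.98 Å long (0.08), C7-H7b is 2.61 Å long (0.07).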